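`N#CC[N:7]=[N+:2]=[N-:4].C/[CH:5]=[CH:9]/C>>C[C@H:5]1[N:7](CC#N)[N:2]=[N:4][C@@H:9]1C`

`N#CC[N:7]=[N+:2]=[N-:4].C/[CH:5]=[CH:9]/[N+](=O)[O-]>>C[C@H:5]1[N:7](CC#N)[N:2]=[N:4][C@@H:9]1[N+](=O)[O-]`

As drawn, from left to right, either reaction is a 1,3-dipolar cycloaddition of an azide to an alkene.

Same in the methyl member and the nitro member: the azide partner, a three-nitrogen chain with N7 carrying a cyanomethyl group, N2 in the centre and N4 at the open end. Also the same is the alkene carbon C5, which carries a methyl group and one hydrogen and is joined by a double bond to C9. The two substituents on the alkene are drawn trans. Two bonds form in each reaction, N7-C5 and N4-C9, joining the two ends of the azide chain to the two alkene carbons. C5-C9 drops to a single bond, and N7-N2 drops to a single bond. No bond breaks as drawn. The one changed group is the substituent on C9: a methyl group in the methyl member, a nitro group, attached through its nitrogen, in the nitro member. C9 gains a bond in the reaction, so the changed group sits directly on a reacting atom. Each product is a five-membered ring of N7, N2, N4, C9 and C5, with a double bond between N2 and N4. In that ring N7 keeps the cyanomethyl group, with its cyano group untouched, C5 keeps its methyl group, and C9 keeps the varied group.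

The numbers compared are electronic energies in the gas phase; each structure is the one optimised at B3LYP-D3(BJ)/def2-SVP, whatever the level of its energy; gaps of 1.0 kcal/mol or less are left uncalled; both members' barriers are counted from the separated molecules.

At M06-2X/def2-TZVP one finds a barrier of 21.4 kcal/mol for the methyl member and of 18.9 kcal/mol for the nitro member, a gap of 2.5 kcal/mol with the nitro member as the lower.

The methyl member comes to a barrier of 19.0 kcal/mol at ωB97M-V/def2-TZVP, the nitro member to one of 16.8 kcal/mol: the nitro member has the lower one, by 2.2 kcal/mol.

The change from M06-2X/def2-TZVP to ωB97M-V/def2-TZVP moves the methyl member's barrier by -2.4 kcal/mol and the nitro member's by -2.1 kcal/mol; taken as the nitro member's barrier less the methyl member's, the gap is -2.5 kcal/mol at M06-2X/def2-TZVP and -2.2 kcal/mol at ωB97M-V/def2-TZVP, a move of 0.3 kcal/mol.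

For the 490 pairs counted in this class, which 505 reactions make up, by size, the median move is 2.3 kcal/mol for a barrier and 0.2 kcal/mol for a gap, and eight gaps of ten move by 0.4 kcal/mol or less; the order that is called at M06-2X/def2-TZVP, in 271 pairs, stands at ωB97M-V/def2-TZVP in 256, is turned round in none and is too close to call in 15; this pair is among those counted.

As for a further pair of this class, what the gap is at M06-2X/def2-TZVP serves as the estimate at ωB97M-V/def2-TZVP, and 0.4 kcal/mol is what eight of ten keep within; a barrier by itself moves by 2.3 kcal/mol in the median, at least twice as far as a gap (0.2 kcal/mol); these numbers leave aside how near either level comes to the truth.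

The gap of this pair moves by 0.3 kcal/mol, which lies within the 0.4 kcal/mol of eight in ten; and the order stands: the lower barrier is the nitro member's at M06-2X/def2-TZVP and at ωB97M-V/def2-TZVP.

How often such an estimate holds was counted on some computed cases of the class; for further cases it may hold less often.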